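`CO[B:6](OC)[CH2:1][CH:7]=[CH2:4].C[CH:8]=[O:3]`

Let us begin with the bonds that have to be made and broken: C4-C8 and B6-O3 are the two that form, and C1-B6 is the one that breaks, in `CO[B:6](OC)[CH2:1][CH:7]=[CH2:4].C[CH:8]=[O:3]>>CO[B:6](OC)[O:3][C@H:8](C)[CH2:4][CH:7]=[CH2:1]`. The step drawn here, read from left to right, is an allylboration of an aldehyde.

What do you have on the left? One molecule is the boron compound `[CH2:4]=[CH:7][CH2:1][B:6](OC)OC`: B6 carries two methoxy groups and an allyl group, joined through its methylene carbon C1. That allyl group runs from C1 to C7, which bears one hydrogen, and on to C4, a terminal methylene carbon, with a double bond between C7 and C4. The other molecule is acetaldehyde, `C[CH:8]=[O:3]`: C8 carries a methyl group and a hydrogen and is double-bonded to O3.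

Which carbon of the allyl group does C8 meet? Read the labels and you find C4, at the other end of the allyl group from C1. Where does the double bond go? C4-C7 drops to a single bond and C7-C1 rises to a double bond, while O3-C8 drops to a single bond. Now follow the reacting atoms round: B6, C1, C7, C4, C8, O3, and back to B6. At the saddle point they form a ring of six atoms, a chair.

And what is new on the right? B6 now bears three oxygens, O3 and those of its two methoxy groups. C8 is a stereocentre, carrying a hydrogen, a methyl group, O3 and C4, and C1 is the methylene end of a terminal double bond.

Electronic energies in the gas phase, barriers from the complex of the two partners; both levels on geometries from B3LYP-D3(BJ)/def2-SVP. The barriers here count from the complex to which the two molecules first bind: at B3LYP-D3(BJ)/def2-SVP it lies 9.2 kcal/mol below them, and from them the barrier would read -0.3 kcal/mol, a negative number. One caution: in a basis of this size each partner borrows the other's basis functions once the two are close, which lowers the complex and the transition state by a few kcal/mol against the separated molecules (basis-set superposition). This step's barrier reads 8.9 kcal/mol at B3LYP-D3(BJ)/def2-SVP and 11.9 kcal/mol at ωB97M-V/def2-TZVP, a move by +3.0 kcal/mol. That move has a median of +3.5 kcal/mol in its class (112 steps computed alike) and runs from +2.6 kcal/mol to +4.8 kcal/mol in eight of ten: this step lies inside that span. A next step of this class computed alike: its barrier at B3LYP-D3(BJ)/def2-SVP plus the class's median, give or take 1.3 kcal/mol, is what to expect at ωB97M-V/def2-TZVP: it held in eight of ten or more of these steps. This step's own sum, 12.4 kcal/mol, misses its barrier at ωB97M-V/def2-TZVP by 0.5 kcal/mol: within the allowance; taken as it is, the barrier at B3LYP-D3(BJ)/def2-SVP misses that at ωB97M-V/def2-TZVP by 3.0 kcal/mol; this step is one of the 112 steps counted.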